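Across `CC/[CH:7]=[CH:4]/[CH+]/[CH:9]=[CH:1]/C(C)(C)C>>CC[C@H:7]1[CH+:4]C=[CH:9][C@@H:1]1C(C)(C)C` one bond has to be made, C7-C1, and none has to be broken outright. C7-C4 drops to a single bond, and C9-C1 drops to a single bond. The step drawn here, read from left to right, is a 4 pi electrocyclic ring closure of a pentadienyl cation. The ethyl group stands on C7 and the tert-butyl group on C1, the two carbons that become joined. The drawn reactant holds an open chain of five carbons running from C7 to C1, with the formal positive charge on the carbon between C4 and C9. In the drawn product that charge stands on C4, and the remaining double bond links C9 to the carbon that carried the charge in the reactant. C7 is joined to C1, so a ring closes. The product is a five-membered ring.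

What does this closure cost? How high is the climb to the saddle point, from which starting point is that height counted, and how far does the figure move when the energy is taken at another level on the same geometries? And where does the step end in energy?

A barrier needs a convention before it needs a value. What follows is electronic energy at ωB97M-V/def2-TZVP on geometries from B3LYP-D3(BJ)/def2-SVP in the gas phase wherever nothing else is named, with each barrier counted from the reactant at its lowest located minimum. On this count the ring closure comes with a 13.5 kcal/mol barrier in electronic energy above the reactant at its lowest located minimum at ωB97M-V/def2-TZVP//B3LYP-D3(BJ)/def2-SVP in the gas phase. A second starting point exists: the minimum that lies at the reactant end of the path itself. From that minimum, the same saddle point presents a 6.2 kcal/mol barrier in electronic energy above the minimum at the reactant end of the path at ωB97M-V/def2-TZVP//B3LYP-D3(BJ)/def2-SVP in the gas phase. Both numbers describe one saddle point; what differs is the zero.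

The level of theory is the next thing to vary. The structures stay put here, and only the energy evaluated on them changes. The barrier in electronic energy above the reactant at its lowest located minimum in the gas phase, always with the saddle point and the minima on both sides as optimised at B3LYP-D3(BJ)/def2-SVP, comes to 17.4 kcal/mol at B3LYP-D3(BJ)/def2-SVP, 14.3 kcal/mol at M06-2X/6-311+G(d,p), 15.3 kcal/mol at M06-2X/def2-TZVP and 13.5 kcal/mol at ωB97M-V/def2-TZVP. Against the level of the geometries themselves, going from B3LYP-D3(BJ)/def2-SVP to M06-2X/6-311+G(d,p)//B3LYP-D3(BJ)/def2-SVP, in electronic energy in the gas phase, lowers the barrier, counted from the reactant at its lowest located minimum, by 3.1 kcal/mol. In the same comparison, going from B3LYP-D3(BJ)/def2-SVP to M06-2X/def2-TZVP//B3LYP-D3(BJ)/def2-SVP, in electronic energy in the gas phase, lowers the barrier, counted from the reactant at its lowest located minimum, by 2.1 kcal/mol.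

What remains is where the step leads, from the open cation to the ring. The closure shows a reaction energy of -5.1 kcal/mol in electronic energy between the minima at the two ends of the path at B3LYP-D3(BJ)/def2-SVP in the gas phase. The step has a reaction energy of -10.4 kcal/mol in electronic energy between the minima at the two ends of the path at ωB97M-V/def2-TZVP//B3LYP-D3(BJ)/def2-SVP in the gas phase.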